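One bond has to be made and one has to be broken in `C[C:5](=O)[O:8]/[CH:9]=[CH:3]\[C:2](c1cc(F)cc(F)c1)=[O:7]>>C[C:5](=O)[O:7]/[C:2](c1cc(F)cc(F)c1)=[CH:3]\[CH:9]=[O:8]`: O7-C5 forms and O8-C5 breaks. The acetyl carbon C5 moves from O8 to O7. The chain between the two oxygens changes as well: O7-C2 drops to a single bond, C2-C3 rises to a double bond, C3-C9 drops to a single bond, and C9-O8 rises to a double bond. The ketone at the aryl end becomes the enol ester, and the enol ester end becomes an aldehyde. The step drawn here, read from left to right, is a 1,5-shift of an acyl group between the two oxygens of an enol ester of a 1,3-dicarbonyl compound.

A chemist who asks how hard this shift is wants one number. Which number is that? How high is the saddle point, and does the answer stay put when the kind of energy changes? And what happens when the same geometries go to another method?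

Unless something else is named, an energy here is an electronic energy at ωB97M-V/def2-TZVP on geometries from B3LYP-D3(BJ)/def2-SVP in the gas phase, and a barrier is counted from the reactant at its lowest located minimum. On that basis the step has a barrier of 16.7 kcal/mol in electronic energy above the reactant at its lowest located minimum at ωB97M-V/def2-TZVP//B3LYP-D3(BJ)/def2-SVP in the gas phase. That is the starting figure, and the vibrations come in now.

Zero-point energy is the next term to put in. With it, the step has a barrier of 16.1 kcal/mol in electronic energy with zero-point energy above the reactant at its lowest located minimum at ωB97M-V/def2-TZVP//B3LYP-D3(BJ)/def2-SVP in the gas phase. Going from electronic energy to electronic energy with zero-point energy at B3LYP-D3(BJ)/def2-SVP in the gas phase moves the barrier, counted from the reactant at its lowest located minimum, by 0.6 kcal/mol, which counts as about the same.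

The enthalpy of activation is the heat that has to go in to take the reactant up to the saddle point at constant pressure. As enthalpy, the step has a barrier of 15.4 kcal/mol in enthalpy above the reactant at its lowest located minimum at ωB97M-V/def2-TZVP//B3LYP-D3(BJ)/def2-SVP in the gas phase. Going from electronic energy to enthalpy at B3LYP-D3(BJ)/def2-SVP in the gas phase lowers the barrier, counted from the reactant at its lowest located minimum, by 1.2 kcal/mol.

Free energy comes next, with every vibration treated harmonically. That version gives a barrier of 18.2 kcal/mol in free energy (harmonic, 1 atm) above the reactant at its lowest located minimum at ωB97M-V/def2-TZVP//B3LYP-D3(BJ)/def2-SVP in the gas phase. Going from electronic energy to free energy (harmonic, 1 atm) at B3LYP-D3(BJ)/def2-SVP in the gas phase raises the barrier, counted from the reactant at its lowest located minimum, by 1.5 kcal/mol. The low modes can be handled after Grimme, and then the step has a barrier of 17.3 kcal/mol in free energy (low modes after Grimme, 1 atm) above the reactant at its lowest located minimum at ωB97M-V/def2-TZVP//B3LYP-D3(BJ)/def2-SVP in the gas phase. Going from electronic energy to free energy (low modes after Grimme, 1 atm) at B3LYP-D3(BJ)/def2-SVP in the gas phase moves the barrier, counted from the reactant at its lowest located minimum, by 0.6 kcal/mol, which counts as about the same.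

The last switch is the standard state. The harmonic free energy on that scale is a barrier of 18.2 kcal/mol in free energy (harmonic, 1 M) above the reactant at its lowest located minimum at ωB97M-V/def2-TZVP//B3LYP-D3(BJ)/def2-SVP in the gas phase, and with the low modes after Grimme the step has a barrier of 17.3 kcal/mol in free energy (low modes after Grimme, 1 M) above the reactant at its lowest located minimum at ωB97M-V/def2-TZVP//B3LYP-D3(BJ)/def2-SVP in the gas phase.

Now keep the geometries and swap the method. The barrier in electronic energy above the reactant at its lowest located minimum in the gas phase, always with the saddle point and the minima on both sides as optimised at B3LYP-D3(BJ)/def2-SVP, comes to 13.6 kcal/mol at B3LYP-D3(BJ)/def2-SVP, 18.5 kcal/mol at M06-2X/6-31G(d), 14.5 kcal/mol at PBE0-D3(BJ)/def2-SVP and 16.7 kcal/mol at ωB97M-V/def2-TZVP. Taking the geometry's own level as the reference, in electronic energy in the gas phase, the change from B3LYP-D3(BJ)/def2-SVP to PBE0-D3(BJ)/def2-SVP//B3LYP-D3(BJ)/def2-SVP moves the barrier, counted from the reactant at its lowest located minimum, by 0.9 kcal/mol, which counts as about the same. Beside it, in electronic energy in the gas phase, the change from B3LYP-D3(BJ)/def2-SVP to M06-2X/6-31G(d)//B3LYP-D3(BJ)/def2-SVP raises the barrier, counted from the reactant at its lowest located minimum, by 4.9 kcal/mol.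

Where does the step lead? The step has a 0.2 kcal/mol reaction energy in electronic energy between the minima at the two ends of the path at B3LYP-D3(BJ)/def2-SVP in the gas phase. The step shows a 1.0 kcal/mol reaction energy in electronic energy between the minima at the two ends of the path at ωB97M-V/def2-TZVP//B3LYP-D3(BJ)/def2-SVP in the gas phase.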